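In `C[C:8](=[O:10])[CH:4]=[C:9]=[O:1].CS[C:6]#[C:2]C>>CS[c:6]1[c:9](=[O:1])[cH:4][c:8](C)[o:10][c:2]1C`, a methyl group and the carbonyl oxygen O10 sit on C8, a single hydrogen sits on C4, and the ketene carbon C9 carries O1, while on the alkyne a methylsulfanyl group sits on C6 and a methyl group on C2. The step drawn here, read from left to right, is a [4+2] cycloaddition of an alpha-oxoketene with an alkyne to a 4H-pyran-4-one. The oxoketene `C[C:8](=[O:10])[CH:4]=[C:9]=[O:1]` contributes the chain of four atoms O10, C8, C4 and C9, and the alkyne `C[C:2]#[C:6]SC` contributes the two atoms C2 and C6. Two bonds form: O10-C2 joins the carbonyl oxygen to the alkyne carbon with the methyl group, and C9-C6 joins the ketene carbon to the alkyne carbon with the sulfur. Within the chain, O10-C8 drops to a single bond, C8-C4 rises to a double bond, and C4-C9 drops to a single bond. C2-C6, a triple bond in the alkyne, is a double bond in the product. The product `CS[c:6]1[c:2](C)[o:10][c:8](C)[cH:4][c:9]1=[O:1]` has a ring of six atoms, with O10 as its one ring oxygen and C9 as its carbonyl carbon. All barriers rest on electronic energies from B3LYP-D3(BJ)/def2-SVP; every structure stays as optimised in the gas phase; a solvent model changes the energy alone; every barrier is taken from the separated molecules. The barrier of this step is 13.1 kcal/mol in the gas phase, 16.0 kcal/mol in a conductor-like polarizable continuum model of acetonitrile: the change of medium shifts the barrier by +2.9 kcal/mol. With 277 steps of this class counted, the barrier shifts by a median of +2.6 kcal/mol, in eight of ten steps by +1.4 kcal/mol to +3.3 kcal/mol; this step, itself counted, lies within that span. Should a further step of the class come up, add 2.6 kcal/mol to its barrier in the gas phase to estimate the one in the conductor-like model of acetonitrile; the margin that goes with the estimate is 1.2 kcal/mol, the span's greatest distance from the median; the margin tells how well the one medium's barrier can stand in for the other's, nothing on the continuum model's accuracy. Carried out on this step, the rule gives 13.1 kcal/mol plus 2.6 kcal/mol, that is 15.7 kcal/mol; in the conductor-like model of acetonitrile the calculation finds 16.0 kcal/mol; the two lie 0.3 kcal/mol apart, inside the margin; the barrier in the gas phase, left as it is, lies 2.9 kcal/mol from the value computed in the conductor-like model of acetonitrile. With the geometries unchanged, a better level, ωB97M-V/def2-TZVP, gives this step a gas-phase barrier of 21.2 kcal/mol.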